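I start with what is drawn. One molecule is `C/[N+:7]([CH2-:1])=[CH:4]\[C:8](C)=O`. Three atoms matter in it: C1, N7 and C4. C1 is a bare methylene end, bonded to N7, and it carries the negative formal charge. N7 carries a methyl group and the positive formal charge. C4 is double-bonded to N7. C4 holds one hydrogen and the acetyl group, attached through C8. So one end is bare and the other end is substituted.

The other molecule is `c1cc([C:6]#[CH:2])co1`. Its triple bond runs between C6 and C2. C6 carries the furan ring. C2 carries only its hydrogen. So this molecule has a substituted carbon and an unsubstituted carbon as well.

Now the fork. C1 and C4 must each find a carbon of the triple bond. Two bonds form and a five-membered ring closes. There are exactly two ways to pair the ends.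

I write one down: `C/[N+:7]([CH2-:1])=[CH:4]\[C:8](C)=O.c1cc([C:6]#[CH:2])co1>>C[N:7]1[CH2:1][C:6](c2ccoc2)=[CH:2][C@H:4]1[C:8](C)=O`. Here C4 bonds to C2 and C1 bonds to C6. The substituted carbon C4 lands on the unsubstituted carbon C2. I call this the substituted carbon at unsubstituted carbon path. In its product C2 separates C4 from C6.

The other pairing: `C/[N+:7]([CH2-:1])=[CH:4]\[C:8](C)=O.c1cc([C:6]#[CH:2])co1>>C[N:7]1[CH2:1][CH:2]=[C:6](c2ccoc2)[C@@H:4]1[C:8](C)=O`. Here C4 bonds to C6 and C1 bonds to C2. I call this the substituted carbon at substituted carbon path. In its product the acetyl group and the furan ring stand on neighbouring ring atoms, C4 and C6.

What would someone guess from these drawings alone? The forecaster reasoned that pairing C4 with C6 would bring both substituents together across one forming bond. The forecaster thought that C4 would be the electron-poor end and C1 the nucleophilic end. It reasoned that C1 should attack C6, where the furan ring could stabilize developing positive character. It reasoned that C4 should reach C2, expected to carry the largest coefficient in the filled orbital of the alkyne. The forecaster expected that the substituted carbon at unsubstituted carbon path would have the lower barrier. The forecaster judged that the gap between the two barriers would be moderate.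

Energies come in now. Unless something else is named, an energy here is an electronic energy at ωB97M-V/def2-TZVP on geometries from B3LYP-D3(BJ)/def2-SVP in the gas phase and a barrier is counted from the separated molecules. The blind forecast that the substituted carbon at unsubstituted carbon path would have the lower barrier does not hold: the barrier in electronic energy above the separated molecules at ωB97M-V/def2-TZVP//B3LYP-D3(BJ)/def2-SVP in the gas phase on the substituted carbon at unsubstituted carbon path, 5.6 kcal/mol, is higher than that on the substituted carbon at substituted carbon path, 3.6 kcal/mol. Next, the size of the gap: the blind forecast of 2.0 kcal/mol for the gap by which the substituted carbon at unsubstituted carbon path would lie below the other, both barriers taken in electronic energy above the separated molecules at ωB97M-V/def2-TZVP//B3LYP-D3(BJ)/def2-SVP in the gas phase, came out 4.0 kcal/mol too large.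

Now I walk each path to its saddle point. Both transition states are s-cis: the oxygen of the carbonyl group on C4 stands on the same side of its bond to C4 as the double bond C4-N7.

I take the pairing of C4 with C2 and look at its two forming bonds. C4-C2 at the transition state of the substituted carbon at unsubstituted carbon path, 2.40 Å, is longer than C1-C6, 2.36 Å. Lengths alone leave me short of a scale for progress, and here bond orders are Wiberg bond orders in the IAO basis, at B3LYP-D3(BJ)/def2-SVP. C4-C2 has covered 24% of the way to its product bond order at the transition state of the substituted carbon at unsubstituted carbon path, and C1-C6 has covered 25% of the way to its product bond order. C1-C6 and C4-C2 are about equally far along at the transition state of the substituted carbon at unsubstituted carbon path.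

I turn to the pairing of C4 with C6. C4-C6 at the transition state of the substituted carbon at substituted carbon path, 2.71 Å, is longer than C1-C2, 2.23 Å. C4-C6 has covered 15% of the way to its product bond order at the transition state of the substituted carbon at substituted carbon path, and C1-C2 has covered 30% of the way to its product bond order.

Where do the two saddle points stand on their paths? The transition state is early in both paths.

Time to set the two paths side by side. The substituted carbon at substituted carbon path is favoured over the substituted carbon at unsubstituted carbon path, of the paths computed. In numbers, the barrier in electronic energy above the separated molecules at ωB97M-V/def2-TZVP//B3LYP-D3(BJ)/def2-SVP in the gas phase of the substituted carbon at unsubstituted carbon path lies 2.0 kcal/mol above that of the substituted carbon at substituted carbon path.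

And the reaction energies? The reaction energy in electronic energy between the separate, relaxed molecules of the two sides at ωB97M-V/def2-TZVP//B3LYP-D3(BJ)/def2-SVP in the gas phase on the substituted carbon at substituted carbon path, -77.0 kcal/mol, and that on the substituted carbon at unsubstituted carbon path, -76.3 kcal/mol, are about the same.

One more pair of barriers remains. The barrier in electronic energy above the separated molecules at B3LYP-D3(BJ)/def2-SVP in the gas phase on the substituted carbon at unsubstituted carbon path, 3.1 kcal/mol, is higher than that on the substituted carbon at substituted carbon path, -0.8 kcal/mol.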